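Start with what hangs where in `OCc1c[cH:4][cH:2][cH:1][c:7]1[O:3][CH2:5][CH:11]=[CH2:9]`. The ring carbon C7 carries the ether oxygen O3, and O3 holds an allyl chain that runs C5, C11, C9, with C9 as the free methylene end. On one side of C7 sits the ring carbon that bears the hydroxymethyl group. On the other side sits C1, which carries only a hydrogen. C2 and C4 continue round the ring from C1.

The product is `OCC1=C[CH:4]=[CH:2][C@H:1]([CH2:9][CH:11]=[CH2:5])[C:7]1=[O:3]`. The allyl chain now hangs on C1 through C9, and C5 has become the free methylene end. Going by the two drawings, C1-C9 forms and O3-C5 breaks. C7-O3 rises to a double bond, which leaves a ketone at C7. Inside the chain, C5-C11 rises to a double bond and C11-C9 drops to a single bond. C1 ends up with four single bonds, one of them to its hydrogen, and the six-membered carbon ring is left as a dienone. The hydroxymethyl group is the same in both drawings. Six of the labelled atoms, C1, C7, O3, C5, C11 and C9, make up the ring at the transition state, and its shape is a boat.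

That leaves the practical questions. How high is the climb? Where on the way does the transition state lie? Do the ether bond and the new carbon-carbon bond change together or one after the other?

Two conventions come in here: the level is B3LYP-D3(BJ)/def2-SVP in the gas phase and the energies are given in electronic energy, unless something else is named; a barrier is counted from the minimum at the reactant end of the path, and the bond orders are of Wiberg's kind, in the IAO basis.

Now walk along from the ether end, watching the gap between C1 and C9 on one side and the ether bond on the other. In the calculation, at 24% of the stretch of the path in which the bonds change the electronic energy at B3LYP-D3(BJ)/def2-SVP in the gas phase is 26.1 kcal/mol above the minimum at the reactant end of the path, with C1-C9 at 2.63 Å (bond order 0.08), O3-C5 at 1.87 Å (0.59).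

The next thing to look for is the top of the path. The calculation finds that the transition state lies at 54% of the stretch of the path in which the bonds change. The height there comes out as a 32.8 kcal/mol barrier in electronic energy above the minimum at the reactant end of the path at B3LYP-D3(BJ)/def2-SVP in the gas phase. On the same geometries, the second method gives a 41.3 kcal/mol barrier in electronic energy above the minimum at the reactant end of the path at ωB97M-V/def2-TZVP//B3LYP-D3(BJ)/def2-SVP in the gas phase.

Past the top, look at the same two contacts again close to the dienone end. There, at 99% of the stretch of the path in which the bonds change the electronic energy at B3LYP-D3(BJ)/def2-SVP in the gas phase is 19.2 kcal/mol above the minimum at the reactant end of the path, with C1-C9 at 1.68 Å (bond order 0.85), O3-C5 at 2.64 Å (0.02).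

What remains is the question of sequence, and the computed bond orders settle it: along the path C1-C9 lags behind O3-C5.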